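Let us put the step on the board: `CC(=O)[CH:6]=[N+:8]=[N-:4].CCS[CH:1]=[CH2:7]>>CCS[C@H:1]1[N:4]=[N:8][C@@H:6](C(C)=O)[CH2:7]1`. The forecaster pictured the three-atom unit from N4 through N8 to C6 adding across the double bond between C1 and C7. The step drawn here, read from left to right, is a 1,3-dipolar cycloaddition of a diazo compound to an alkene. Partner A is `CC(=O)[CH:6]=[N+:8]=[N-:4]`, which bears N4, C6 and N8, and partner B is `[CH2:7]=[CH:1]SCC`, which bears C1 and C7.

Let us read the drawing slowly. The acetyl group stands on C6. The ethylthio group stands on C1, and C7 is the unsubstituted end of the double bond. Two bonds form, C6-C7 and N4-C1. C6-N8 drops to a single bond and C7-C1 drops to a single bond. The drawn product is a ring of five atoms, closed through C1, N4, N8, C6 and C7, with a double bond between the two nitrogens.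

Now the forecaster's reasoning from those substituents. It reasoned that the acetyl group would pull electron density out of the diazo unit. It reasoned that the ethylthio group would push density into the alkene and concentrate it on C7. The strongest overlap should then lie between C7 and C6. That bond should therefore be the shorter of the two at the transition state, and N4-C1 should be noticeably longer. The forecaster expected N4-C1 to stay long because the sulfur lone pair should stabilize charge developing at C1. The forecaster judged the two partners to be electronically well matched. The forecaster concluded that this match should make for an easy climb from the complex of the two partners. Both forming bonds should also stand far from their final lengths, and the transition state should be early.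

We now turn to the calculation, and we begin with the shape of the path. The path has a single stage. At the transition state the reacting atoms form a ring of five atoms. The arrangement is s-trans: the oxygen of the non-reacting carbonyl group on C6 lies on the side of its bond to C6 away from the double bond C6-N8.

How far apart are the reacting atoms at the top of the path? Take the carbon-carbon contact on the board: the calculation has a C6-C7 distance of 2.16 Å at the transition state. The forecast of 2.25 Å for C6-C7 is 0.09 Å longer than the calculated value and counts as a hit. Across the ring we write down an N4-C1 distance of 2.27 Å. The forecast of 2.65 Å for N4-C1 is 0.38 Å longer than the calculated value. For scale, the optimised product has a C6-C7 distance of 1.53 Å at the product end of the path and an N4-C1 distance of 1.49 Å.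

Next we ask how far the bonds have come. By bond order is meant the Wiberg bond order in the IAO basis, by charge the IAO charge, at B3LYP-D3(BJ)/def2-SVP. The two new contacts carry a C6-C7 bond order of 0.39 at the transition state and an N4-C1 bond order of 0.32. The bonds of the old framework stand at a C6-N8 bond order of 1.23, a C7-C1 bond order of 1.52 and an N8-N4 bond order of 2.25. C6-C7 has made 40% of its change in bond order, and N4-C1 has made 32% of its change in bond order. On average the two forming bonds stand at 36% of their change in bond order. The pair also comes with a synchronicity of 0.90 at the transition state. The blind forecast that the transition state would be early holds: this is an early transition state.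

What do the frontier orbitals of the separate molecules look like? On one side of the board we put the HOMO of partner B at -5.8 eV at B3LYP-D3(BJ)/def2-SVP, and on the other the LUMO of partner A at -2.2 eV at B3LYP-D3(BJ)/def2-SVP. The gap from the HOMO of partner B to the LUMO of partner A at B3LYP-D3(BJ)/def2-SVP, 3.7 eV, is smaller than the gap from the HOMO of partner A to the LUMO of partner B at B3LYP-D3(BJ)/def2-SVP, 6.9 eV.

That brings us to the energies. Unless the sentence names something else, read every energy as electronic energy at ωB97M-V/def2-TZVP on geometries from B3LYP-D3(BJ)/def2-SVP in the gas phase and every barrier as measured from the complex of the two partners. From one end of the path to the other the step comes with a reaction energy of -28.0 kcal/mol between the minima at the two ends of the path, in electronic energy at ωB97M-V/def2-TZVP//B3LYP-D3(BJ)/def2-SVP in the gas phase. What does it cost to bring the two molecules into their shapes at the top? The electronic distortion energy of partner A at B3LYP-D3(BJ)/def2-SVP in the gas phase, 23.9 kcal/mol, is larger than that of partner B, 8.4 kcal/mol. Against that cost we set an electronic interaction energy of -19.1 kcal/mol between the two distorted partners at the transition state at B3LYP-D3(BJ)/def2-SVP in the gas phase. The 23.9 kcal/mol of electronic energy to distort partner A, the 8.4 kcal/mol of electronic energy to distort partner B and the electronic interaction energy of -19.1 kcal/mol between them add up to the barrier of 13.2 kcal/mol in electronic energy above the separated molecules at B3LYP-D3(BJ)/def2-SVP in the gas phase.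

How high is the climb from the complex itself? The calculation gives a 22.5 kcal/mol barrier above the complex of the two partners, in electronic energy at ωB97M-V/def2-TZVP//B3LYP-D3(BJ)/def2-SVP in the gas phase. The blind forecast of 16.0 kcal/mol for the barrier in electronic energy above the complex of the two partners at ωB97M-V/def2-TZVP//B3LYP-D3(BJ)/def2-SVP in the gas phase lies 6.5 kcal/mol under the calculated value.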